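The forecaster saw the structures, the bonds that change, the level and the medium. It saw no number of the calculation. I begin from the same place, the drawing: `COC[C@@]1(C(=O)OC)C[C@@H:8]2[CH:5]=[CH:9][C@H:2]1[N:6]=[N:7]2>>COC[C@@]1(C(=O)OC)C[CH:8]=[CH:5][CH:9]=[CH:2]1.[N:7]#[N:6]`. The step drawn here, read from left to right, is a retro-Diels-Alder loss of dinitrogen from the bicyclic adduct of an azine and an alkene.

I read the left side slowly. C8 and C2 are the two bridgeheads. N7 and N6 form one bridge between them, joined by a double bond. C5 and C9 form a second bridge, also joined by a double bond. The third bridge runs through a methylene beside C8 and a quaternary carbon beside C2. That quaternary carbon carries the ester group and the methoxymethyl group. Two bonds break: C8-N7 and N6-C2. On the right side, C8-C5 rises to a double bond, C2-C9 rises to a double bond, N7-N6 rises to a triple bond, and C9-C5 drops to a single bond. The carbon ring that remains has six members. The nitrogen pair leaves as dinitrogen.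

Now the forecast. The forecaster reasoned that the whole cost would lie in stretching the two carbon-nitrogen bonds. It reasoned that an azo bridge opposite an alkene bridge should be fragile because both bonds could loosen at once in an allowed pericyclic fashion. The barrier was expected to stay beneath what cleaving one bond alone would demand. The forecaster expected both distances to be clearly stretched at the transition state. N6-C2 should be the longer of the two because the ester and methoxymethyl groups stand near C2. C8-N7 was expected to trail it. The forecaster judged the step to be strongly exothermic. It concluded that the transition state should resemble the reactant and would be early. The ring should stay close to its original shape at that point, with the dinitrogen only beginning to depart.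

I turn to the calculation and start with energy. Barriers are counted from the reactant at its lowest located minimum; unless something else is named they are given in electronic energy, in the gas phase, at ωB97M-V/def2-TZVP//B3LYP-D3(BJ)/def2-SVP. The step from left to right comes to a reaction energy of -37.9 kcal/mol in electronic energy between the separate, relaxed molecules of the two sides at ωB97M-V/def2-TZVP//B3LYP-D3(BJ)/def2-SVP in the gas phase. How high is the climb on the way? The computed answer is a barrier of 12.4 kcal/mol in electronic energy above the reactant at its lowest located minimum at ωB97M-V/def2-TZVP//B3LYP-D3(BJ)/def2-SVP in the gas phase. The blind forecast of 22.0 kcal/mol for the barrier in electronic energy above the reactant at its lowest located minimum at ωB97M-V/def2-TZVP//B3LYP-D3(BJ)/def2-SVP in the gas phase was 9.6 kcal/mol too high.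

Next I go to the saddle point itself. The optimised structure carries a single imaginary frequency of 503i cm-1. I take the bond at C8. The path opens with C8-N7 at 1.52 Å at the reactant end of the path and arrives at C8-N7 at 1.81 Å at the transition state. The forecast of 2.08 Å for C8-N7 was 0.27 Å too long. I move to the bond at C2. Here the stretch runs from N6-C2 at 1.52 Å at the reactant end of the path to N6-C2 at 1.83 Å at the transition state. The forecast of 2.18 Å for N6-C2 was 0.35 Å too long. Side by side, C8-N7 at the transition state, 1.81 Å, and N6-C2, 1.83 Å, are about the same. Of the stretching of the two breaking bonds in the imaginary mode, C8-N7 makes up 52%.

Bond orders come next. Charges are IAO charges and bond orders are Wiberg bond orders in the IAO basis, at B3LYP-D3(BJ)/def2-SVP. The two breaking bonds stand at a bond order of 0.59 for C8-N7 at the transition state and a bond order of 0.58 for N6-C2. The nitrogen pair has reached a bond order of 2.32 for N7-N6. In the ring, the structure has a bond order of 1.24 for C8-C5, a bond order of 1.25 for C2-C9 and a bond order of 1.59 for C9-C5. How far have the two breaking bonds come? C8-N7 has covered 36% of the way to its product bond order, and N6-C2 has covered 37% of the way to its product bond order. At the transition state, N6-C2 and C8-N7 are about equally far along. Along the path N6-C2 and C8-N7 change together, and the path has a single stage. On average the two breaking bonds stand at 37% of their change in bond order at the transition state. The blind forecast that the transition state would be early holds: this is an early transition state.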